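`O=c1o[cH:8][cH:9][cH:2][cH:6]1.C/[CH:5]=[CH:3]/C(F)(F)F>>C[C@@H:5]1[C@@H:8]2OC(=O)[C@@H:6]([CH:2]=[CH:9]2)[C@H:3]1C(F)(F)F`

`O=c1o[cH:8][cH:9][cH:2][cH:6]1.C/[CH:3]=[CH:5]/C>>C[C@@H:3]1[C@H:6]2C(=O)O[C@H:8]([CH:9]=[CH:2]2)[C@H:5]1C`

As drawn, from left to right, either reaction is a Diels-Alder reaction of a 2-pyrone with an alkene.

Same in the trifluoromethyl member and the methyl member: the pyrone, a six-membered ring with one ring oxygen and a carbonyl carbon beside it. Its other four ring atoms run C8, C9, C2, C6, with C8 on the ring oxygen and C6 on the carbonyl carbon. Also the same: the partner is an open-chain alkene, with alkene carbons C5 and C3, each holding one hydrogen, and a methyl group on C5. The two groups on the alkene are drawn trans.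

Two bonds form in both reactions: C6-C3 and C8-C5. Nothing breaks as drawn. C3-C5 drops to a single bond, C9-C8 and C6-C2 each drop to a single bond, and C2-C9 rises to a double bond.

The one group that changes is on C3: trifluoromethyl in the trifluoromethyl member, methyl in the methyl member. It sits directly on a reacting atom, one that gains a bond.

Each product is a bridged bicyclic lactone. C6 and C8 are the bridgeheads, joined by three two-atom bridges: C2-C9, C3-C5, and the ester link of carbonyl carbon and ring oxygen.

Gaps of 1.0 kcal/mol or less are left uncalled; for either member a barrier is the height above the separated molecules; one set of geometries, from B3LYP-D3(BJ)/def2-SVP, serves both kinds of energy, and the harmonic frequencies come from there too; the level and the medium stay the same throughout: B3LYP-D3(BJ)/def2-SVP, in the gas phase; the free energies are for 298.15 K, each molecule taken as an ideal gas at 1 atm; at the saddle point the two molecules move as one: of two molecules' translation and rotation only one molecule's is left, and the free energy counts that loss where the electronic energy does not.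

In electronic energy the calculation gives 16.7 kcal/mol for the trifluoromethyl member and 17.9 kcal/mol for the methyl member; the gap is 1.2 kcal/mol, and the lower barrier is the trifluoromethyl member's.

The trifluoromethyl member's barrier stands at 32.1 kcal/mol and the methyl member's at 32.6 kcal/mol in free energy, a gap of 0.5 kcal/mol: too close to call.

With the change of the kind of energy the trifluoromethyl member's barrier moves by +15.4 kcal/mol and the methyl member's by +14.7 kcal/mol; the gap between the two, counted as the methyl member's barrier less the trifluoromethyl member's, changes from +1.2 kcal/mol to +0.5 kcal/mol, by 0.7 kcal/mol.

Taking the counted pairs of the class together, 183 pairs of 132 reactions, the median size of a barrier's move is 15.0 kcal/mol, that of a gap's move 0.4 kcal/mol; 0.7 kcal/mol or less is the move of eight gaps in ten; the order that is called in electronic energy, in 132 pairs, stands in free energy in 119, is turned round in 1 and is too close to call in 12; this pair is among those counted.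

Turning to a further pair of the class, the estimate of the gap in free energy is the gap in electronic energy, to within 0.7 kcal/mol in eight cases of ten; the barriers themselves move at least twice as far: 15.0 kcal/mol in the median against 0.4 kcal/mol; these numbers leave aside how near the harmonic treatment comes to the truth.

Here the gap moves by 0.7 kcal/mol, which is within the allowance of 0.7 kcal/mol; the order of the two is called in electronic energy and too close to call in free energy.

How often such an estimate holds was counted on some computed cases of the class; for further cases it may hold less often.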